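The bonds to be made and broken are read by their atom labels from the reaction as drawn: `C/[CH:8]=[CH:5]/CO.CC(C)[C:9](=[O:10])[O:4][OH:2]>>C[C@H:8]1[C@H:5](CO)[O:2]1.CC(C)[C:9]([OH:10])=[O:4]`. The step drawn here, read from left to right, is an epoxidation of an alkene by a peracid (the Prilezhaev reaction). C8-O2, C5-O2 and H2-O10 are new on the product side, and O2-H2 and O2-O4 are gone. Two molecules stand on the left. The alkene is a four-carbon alcohol with a trans C8-C5 double bond; C8 carries a methyl group and one hydrogen, and C5 carries a hydroxymethyl group and one hydrogen. The peracid carries an isopropyl group on C9, which is double-bonded to O10 and joined through O4 to O2, and O2 bears H2. Two molecules stand on the right as well: an epoxide, whose three-membered ring consists of C8, C5 and O2, and a carboxylic acid. Each ring carbon of the epoxide has one hydrogen, and the drawing fixes a configuration at both. O2 passes from O4 to the alkene carbons, and H2 passes from O2 to O10. C8-C5 drops to a single bond. In the acid, C9-O10 drops to a single bond, and O4-C9 rises to a double bond. One set of geometries, optimised at B3LYP-D3(BJ)/def2-SVP, serves both levels; each reaction energy is taken between the separate, relaxed molecules of the two sides; the comparison is of electronic energies in the gas phase. This step's reaction energy reads -52.4 kcal/mol at B3LYP-D3(BJ)/def2-SVP and -48.7 kcal/mol at B3LYP-D3(BJ)/def2-TZVP; that is a shift of +3.7 kcal/mol. Among the 503 steps counted for this class, the shift has its median at +2.8 kcal/mol; +2.3 kcal/mol to +3.4 kcal/mol holds eight of ten; among those counted, this step lies over that span. As to a further step of the class, the estimate of the reaction energy at B3LYP-D3(BJ)/def2-TZVP is the value at B3LYP-D3(BJ)/def2-SVP plus 2.8 kcal/mol, with a margin of 0.6 kcal/mol, that span's farthest reach from its median; what the margin covers is the shift's spread among the counted steps, not the error of either level. Applied to this step, the rule turns -52.4 kcal/mol into -49.6 kcal/mol (plus 2.8 kcal/mol); the value computed at B3LYP-D3(BJ)/def2-TZVP is -48.7 kcal/mol; the two values lie 0.9 kcal/mol apart, outside the margin.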